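The question is in which two orientations `[N-:8]=[N+:9]=[O:5]` and `c1coc([C:7]#[CH:6])n1` can join into a ring, and what the calculation says about those two orientations.

Start with the drawn structures. In the alkyne, the triple bond joins C7 and C6. C7 carries the oxazole ring, attached through the ring carbon that stands between the ring nitrogen and the ring oxygen, while C6 carries a hydrogen. In the other molecule N9 is the central atom, with N8 at one end and O5 at the other. As drawn, N8 bears the formal negative charge and N9 the formal positive charge. Two ends meet two carbons, so two ways of closing a ring of five atoms exist.

Two bonds form in each path, one from O5 and one from N8, and each carbon of the triple bond receives one of them. On the substituted carbon at oxygen path, `[N-:8]=[N+:9]=[O:5].c1coc([C:7]#[CH:6])n1>>c1coc(-[c:7]2[o:5][n:9][n:8][cH:6]2)n1`, O5-C7 and N8-C6 form, and the product is `c1coc(-[c:7]2[cH:6][n:8][n:9][o:5]2)n1`. Its ring runs C7, O5, N9, N8, C6. On the substituted carbon at nitrogen path, `[N-:8]=[N+:9]=[O:5].c1coc([C:7]#[CH:6])n1>>c1coc(-[c:7]2[n:8][n:9][o:5][cH:6]2)n1`, O5-C6 and N8-C7 form, and the product is `c1coc(-[c:7]2[cH:6][o:5][n:9][n:8]2)n1`. Its ring runs C7, N8, N9, O5, C6. In both products N9 stays bonded to O5 and to N8, C7 keeps its oxazole ring and C6 keeps its hydrogen. The five atoms of the oxazole ring appear unchanged on the product side.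

From the structures alone, a choice between the two orientations can be argued. The forecaster reasoned that N8 would form the first and stronger bond, and that O5 would close the ring later. It reasoned that the oxazole ring would polarize the alkyne and concentrate the relevant coefficient on C6. The forecaster argued that N8 on C6 would be the electronically better match. It thought that the ring on C7 could delocalize whatever charge built up there. The opposite orientation was thought to mismatch the coefficients and to set the oxazole ring against the approaching nitrogen. The forecaster expected that the substituted carbon at oxygen path would have the lower barrier.

Here the level is ωB97M-V/def2-TZVP//B3LYP-D3(BJ)/def2-SVP in the gas phase, energies are told in electronic energy and a barrier is measured from the separated molecules, save where something else is named. The blind forecast that the substituted carbon at oxygen path would have the lower barrier does not hold: the barrier in electronic energy above the separated molecules at ωB97M-V/def2-TZVP//B3LYP-D3(BJ)/def2-SVP in the gas phase on the substituted carbon at nitrogen path, 28.8 kcal/mol, and that on the substituted carbon at oxygen path, 29.2 kcal/mol, are about the same.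

Next come the two saddle points, where the reacting atoms form a ring of five atoms in each path. Where do the new bonds stand there, and how far have they come? For the second part of that question, bond orders are Wiberg bond orders in the IAO basis, at B3LYP-D3(BJ)/def2-SVP. With O5 bound for the substituted carbon, the optimised structure has lengths of 2.21 Å for O5-C7 and 1.97 Å for N8-C6 at the transition state of the substituted carbon at oxygen path. O5-C7 has made 21% of its change in bond order, and N8-C6 has made 33% of its change in bond order.

Now the other orientation, with N8 bound for the substituted carbon. Its saddle point has lengths of 2.08 Å for O5-C6 and 2.09 Å for N8-C7 at the transition state of the substituted carbon at nitrogen path. O5-C6 has made 25% of its change in bond order, and N8-C7 has made 28% of its change in bond order. N8-C7 and O5-C6 are about equally far along at the transition state of the substituted carbon at nitrogen path.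

With both geometries in view, the two barriers can be set side by side: the barrier in electronic energy above the separated molecules at ωB97M-V/def2-TZVP//B3LYP-D3(BJ)/def2-SVP in the gas phase of the substituted carbon at oxygen path and that of the substituted carbon at nitrogen path lie 0.4 kcal/mol apart, which counts as about the same. The substituted carbon at nitrogen path and the substituted carbon at oxygen path lie too close to name a winner.

As for the position of the saddle points along the reaction coordinate, the transition state is early in both paths. Turning to the two ring products, the reaction energy in electronic energy between the separate, relaxed molecules of the two sides at ωB97M-V/def2-TZVP//B3LYP-D3(BJ)/def2-SVP in the gas phase on the substituted carbon at nitrogen path, -47.1 kcal/mol, and that on the substituted carbon at oxygen path, -46.3 kcal/mol, are about the same. For the method used to obtain the geometries, the barrier in electronic energy above the separated molecules at B3LYP-D3(BJ)/def2-SVP in the gas phase on the substituted carbon at nitrogen path, 24.0 kcal/mol, and that on the substituted carbon at oxygen path, 23.6 kcal/mol, are about the same.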